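At the reactant end of the path stands `[NH2+]=[C:1]1[O:8][N-:7][CH2:6][CH2:9]1`, a ring of five atoms as drawn. C1 carries an exocyclic iminium nitrogen with a formal positive charge and is bonded within the ring to O8 and to C9. O8 is bonded to N7, which bears a formal negative charge. N7 is bonded to the methylene carbon C6, and C6 is bonded to the methylene carbon C9, which closes the ring back to C1. The product is `N[C:1]([O:8][N:7]=[CH2:6])=[CH2:9]`, an open chain in which no formal charge is drawn.

Comparison of the two drawings shows what has to happen. One bond breaks: C6-C9 is lost, and with it the ring opens. C6-N7 rises to a double bond, and C6 ends as a terminal methylene group on nitrogen. C1-C9 rises to a double bond, and C9 ends as a terminal methylene group on carbon. The exocyclic nitrogen on C1 is drawn as a plain amino group. The chain from C9 through C1, O8 and N7 to C6 stays connected throughout. The reacting atoms form a ring of five atoms at the transition state.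

Three questions are open. Where along the path does the transition state lie? Do the bond changes come in one sweep or in separate stages? How high is the barrier?

The quantity to follow is the separation of the two methylene carbons. A convention is needed for that: the bond orders are of Wiberg's kind, in the IAO basis. For the energies, what follows is electronic energy at B3LYP-D3(BJ)/def2-SVP in the gas phase wherever nothing else is named, with each barrier counted from the minimum at the reactant end of the path.

The place to begin is the start of the stretch, with attention on the two methylene carbons. In the calculation, 1% into the stretch of the path in which the bonds change, the electronic energy at B3LYP-D3(BJ)/def2-SVP in the gas phase stands at 4.1 kcal/mol above the minimum at the reactant end of the path; C6-C9 is 1.61 Å long (bond order 0.93).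

The next thing to look for is the top of the profile. On its location, the transition state comes at 42% of the stretch of the path in which the bonds change. By a second measure, judged by how far the bond changes have come, the transition state is central. For the breaking bond itself, C6-C9 reaches half of its change at 44% of the stretch of the path in which the bonds change.

The question of stages comes next. As to the sequence, along the path the bonds change in one stage.

Beyond the top, the place to look is again the gap between C6 and C9, now on the product side of the saddle point. There, 51% into the stretch of the path in which the bonds change, the electronic energy at B3LYP-D3(BJ)/def2-SVP in the gas phase stands at 15.4 kcal/mol above the minimum at the reactant end of the path; C6-C9 is 2.07 Å long (bond order 0.41).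

What remains is the height of the climb. The path's own level yields a 16.4 kcal/mol barrier in electronic energy above the minimum at the reactant end of the path at B3LYP-D3(BJ)/def2-SVP in the gas phase. A single-point energy on the same geometries yields a 16.6 kcal/mol barrier in electronic energy above the minimum at the reactant end of the path at ωB97M-V/def2-TZVP//B3LYP-D3(BJ)/def2-SVP in the gas phase.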